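`[CH2:9]=[S+:8][O-:2].CC(C)C(=O)[CH:3]=[CH2:5]`

How do I follow this reaction along its path?

Let us begin with the bonds. Two bonds have to be made, C9-C3 and O2-C5, and the drawing has none that breaks outright. The reaction as drawn is `[CH2:9]=[S+:8][O-:2].CC(C)C(=O)[CH:3]=[CH2:5]>>CC(C)C(=O)[C@@H:3]1[CH2:9][S:8][O:2][CH2:5]1`. As drawn, from left to right, this step is a 1,3-dipolar cycloaddition of a sulfine (a thiocarbonyl oxide) to an alkene.

Now read the left side atom by atom. In the sulfine, the methylene carbon C9 is double-bonded to S8, which carries a formal positive charge, and S8 is bonded to O2, which carries a formal negative charge. In the other molecule, C3 and C5 share the carbon-carbon double bond. C5 is a terminal methylene carbon, and C3 carries one hydrogen and the carbonyl group, whose carbon also holds an isopropyl group.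

On the right side, both formal charges are gone, and C3, C9, S8, O2 and C5 stand in a ring of five atoms, with the carbonyl group still on C3. C9-S8 drops to a single bond, and C3-C5 drops to a single bond.

Now we can walk from the reactant end toward the product end. Two conventions come with the calculation. Energies are given in electronic energy at B3LYP-D3(BJ)/def2-SVP in the gas phase, unless something else is named, and a barrier is counted from the complex of the two partners. Also, by bond order is meant the Wiberg bond order in the IAO basis, by charge the IAO charge.

Take C9-C3 and O2-C5 and read their distances. 1% into the stretch of the path in which the bonds change, the electronic energy at B3LYP-D3(BJ)/def2-SVP in the gas phase stands at 5.9 kcal/mol above the complex of the two partners; C9-C3 is 2.90 Å long (bond order 0.04), O2-C5 is 2.47 Å long (0.08).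

Where does the transition state lie? The transition state lies at 48% of the stretch of the path in which the bonds change, and judged by how far the bond changes have come, the transition state is early.

How long are C9-C3 and O2-C5 at that place? 48% into the stretch of the path in which the bonds change, the electronic energy at B3LYP-D3(BJ)/def2-SVP in the gas phase stands at 15.7 kcal/mol above the complex of the two partners; C9-C3 is 2.36 Å long (bond order 0.32), O2-C5 is 1.99 Å long (0.41).

The transition state in the calculation is exo and s-cis: the reacting atoms form a ring of five atoms, and the non-reacting carbonyl group on C3 has its oxygen on the same side of its bond to C3 as the double bond C3-C5.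

How high is the barrier? The step has a barrier in electronic energy above the complex of the two partners at B3LYP-D3(BJ)/def2-SVP in the gas phase that comes to 15.7 kcal/mol, and beside it stands a barrier in electronic energy above the complex of the two partners at ωB97M-V/def2-TZVP//B3LYP-D3(BJ)/def2-SVP in the gas phase that comes to 22.8 kcal/mol.

Now read C9-C3 and O2-C5 once again, on the product side of the transition state. 75% into the stretch of the path in which the bonds change, the electronic energy at B3LYP-D3(BJ)/def2-SVP in the gas phase stands at 2.3 kcal/mol above the complex of the two partners; C9-C3 is 2.05 Å long (bond order 0.69), O2-C5 is 1.69 Å long (0.78).

The point at 75% of that stretch is not the path's end: its energy stands 34.9 kcal/mol above the minimum at the product end of the path. The calculation gives a -32.6 kcal/mol reaction energy in electronic energy between the minima at the two ends of the path at B3LYP-D3(BJ)/def2-SVP in the gas phase. Oxidised sulfur needs a larger basis than def2-SVP. B3LYP-D3(BJ)/def2-SVP puts this step's reaction energy too low: on the same geometries ωB97M-V/def2-TZVP gives -28.5 kcal/mol.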